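`C[C:7]1=[CH:6]CCCC1=O.FC(F)(F)[C:10](=[O:8])[O:9][OH:3]>>C[C@@:7]12C(=O)CCC[C@@H:6]1[O:3]2.FC(F)(F)[C:10]([OH:8])=[O:9]`

`C[C:7]1=[CH:6]CCCC1=O.C[C:10](=[O:8])[O:9][OH:3]>>C[C@:7]12C(=O)CCC[C@H:6]1[O:3]2.C[C:10]([OH:8])=[O:9]`

The pair shown is made of two reactions of a single class: from left to right as drawn, an epoxidation of an alkene by a peracid (the Prilezhaev reaction) each time.

The trifluoromethyl member and the methyl member start from the same ketone, `C[C:7]1=[CH:6]CCCC1=O`, a six-membered ring with one carbon-carbon double bond. The two alkene carbons are C6, which carries one hydrogen, and C7, which carries a ring methyl and stands next to the ketone carbon. The partner on the left-hand side is a peracid: `[O:8]=[C:10]([O:9][OH:3])C(F)(F)F` in the trifluoromethyl member and `C[C:10](=[O:8])[O:9][OH:3]` in the methyl member. Its working end is the chain C10, O9, O3, H3, with O8 double-bonded to C10. The right-hand side holds an epoxide ketone and a carboxylic acid: `C[C@]12O[C@H]1CCCC2=O` and `O=C(O)C(F)(F)F` in the trifluoromethyl member, `C[C@@]12O[C@@H]1CCCC2=O` and `CC(=O)O` in the methyl member. The epoxide ketones are drawn as mirror images, but the hand is arbitrary: each member gives both enantiomers.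

The bond changes are alike in both members. C7-O3, C6-O3 and H3-O8 are new bonds. O3-H3 and O3-O9 are lost. C7-C6 drops to a single bond, C10-O8 drops to a single bond, and O9-C10 rises to a double bond.

The one group that changes is the group on C10: trifluoromethyl in one member, methyl in the other. On both sides it sits directly on C10, an atom whose bonds to O8 and O9 change. O3 lies further off on the left-hand side, beyond O9. C6 and C7 lie further off still, in the other molecule on both sides.

Only the medium changes; the reaction energies stay electronic and at B3LYP-D3(BJ)/def2-SVP; reactants and products keep their gas-phase structures, and the solvent model is applied to these in a single-point calculation; a reaction energy is, for both members, the difference between the separate, relaxed molecules of the two sides, left-hand side subtracted from right-hand side; two reaction energies within 1.0 kcal/mol of each other are too close to call; otherwise the more negative one is named as the lower.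

The trifluoromethyl member's reaction energy in the gas phase amounts to -49.6 kcal/mol, the methyl member's to -46.0 kcal/mol; the trifluoromethyl member's reaction energy is the lower of the two, by 3.6 kcal/mol.

The reaction energies in a conductor-like polarizable continuum model of toluene are -51.2 kcal/mol (the trifluoromethyl member) and -46.9 kcal/mol (the methyl member); the difference comes to 4.3 kcal/mol, and the lower value belongs to the trifluoromethyl member.

The methyl member's reaction energy less the trifluoromethyl member's equals the energy of an exchange on paper, in which the methyl member's reaction runs forwards and the trifluoromethyl member's backwards.

As the medium changes, the trifluoromethyl member's reaction energy shifts by -1.6 kcal/mol, the methyl member's by -0.9 kcal/mol: the difference goes from +3.6 kcal/mol to +4.3 kcal/mol, a change of 0.7 kcal/mol.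

For 570 pairs from 412 reactions of the class, the median sizes are 1.5 kcal/mol for the shift of a reaction energy and 0.2 kcal/mol for the change of a difference; in eight pairs out of ten the change stays at 0.5 kcal/mol or less; 314 pairs can be ranked in the gas phase, and in the conductor-like model of toluene the ranking is unchanged in 302, reversed in none and lost, as too close, in 12; this pair is part of that count.

Looking ahead to the next pair of this class, take the difference as it stands in the gas phase and use that value in the conductor-like model of toluene: eight pairs out of ten stay within 0.5 kcal/mol; of the 314 ranked pairs the ranking survives in 302; single reaction energies are shifted at least twice as much, 1.5 kcal/mol against 0.2 kcal/mol in the median; the 0.5 kcal/mol reflects how the differences scatter, not how accurate the continuum model is.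

Held against that rule, this pair's difference changes by 0.7 kcal/mol, outside the rule's 0.5 kcal/mol; in the gas phase as in the conductor-like model of toluene, the lower reaction energy belongs to the trifluoromethyl member.

How often such an estimate holds was counted on some computed cases of the class; for further cases it may hold less often.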